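Two bonds have to be made in `C1CC1[C:9]([CH:1]=[CH2:2])=[CH2:6].CO/[CH:4]=[CH:7]/C#N>>CO[C@H:4]1[CH2:2][CH:1]=[C:9](C2CC2)[CH2:6][C@@H:7]1C#N`: C2-C4 forms and C6-C7 forms. What has to be broken is double-bond character: among the drawn changes, C2-C1, C9-C6 and C4-C7 each drop to a single bond, while C1-C9 rises to a double bond. The drawing also tells where the groups end up: the methoxy group stands on C4, the cyano group on C7 and the cyclopropyl group on C9, and C2, C1, C9, C6, C7 and C4 make up a ring of six atoms in the product. As drawn, from left to right, this step is a Diels-Alder reaction.

What has to be known before any energy can be trusted? To begin with, where the structures came from. The saddle point and the minima on both sides were optimised at B3LYP-D3(BJ)/def2-SVP, and every other level here is a single point on those geometries. At that saddle point the reacting atoms form a ring of six atoms, and the transition state is endo, with the cyano group as reference.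

Three questions stay open. How high is the barrier? How far does it differ from one level to the next? And how far does the reaction energy differ? Any answer needs a convention: unless something else is named, an energy here is an electronic energy at B3LYP-D3(BJ)/def2-SVP in the gas phase and a barrier is counted from the separated molecules.

The shifts come before the barriers themselves. What does the change to M06-2X/6-311+G(d,p) do to the number? From B3LYP-D3(BJ)/def2-SVP to M06-2X/6-311+G(d,p)//B3LYP-D3(BJ)/def2-SVP the barrier, counted from the separated molecules, rises by 4.0 kcal/mol; both barriers are in electronic energy in the gas phase. And what does the change to PBE0-D3(BJ)/def2-SVP do, on the same structures? From B3LYP-D3(BJ)/def2-SVP to PBE0-D3(BJ)/def2-SVP//B3LYP-D3(BJ)/def2-SVP the barrier, counted from the separated molecules, falls by 1.6 kcal/mol; both barriers are in electronic energy in the gas phase.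

A shift names a difference. It leaves open where each barrier stands, and that still has to be asked. The optimised saddle point carries an 18.2 kcal/mol barrier at B3LYP-D3(BJ)/def2-SVP in the gas phase, in electronic energy, above the separated molecules. Next comes a 22.2 kcal/mol barrier at M06-2X/6-311+G(d,p)//B3LYP-D3(BJ)/def2-SVP in the gas phase, in electronic energy, above the separated molecules. The remaining single point yields a 16.6 kcal/mol barrier at PBE0-D3(BJ)/def2-SVP//B3LYP-D3(BJ)/def2-SVP in the gas phase, in electronic energy, above the separated molecules.

The other end of the path is still unexamined. What is the energy of `CO[C@H]1CC=C(C2CC2)C[C@@H]1C#N` against `C=CC(=C)C1CC1` and `CO/C=C/C#N`? For the whole step the calculation finds a -39.7 kcal/mol reaction energy at B3LYP-D3(BJ)/def2-SVP in the gas phase, in electronic energy, between the separate, relaxed molecules of the two sides. Then comes a -41.9 kcal/mol reaction energy at M06-2X/6-311+G(d,p)//B3LYP-D3(BJ)/def2-SVP in the gas phase, in electronic energy, between the separate, relaxed molecules of the two sides. Third stands a -49.4 kcal/mol reaction energy at PBE0-D3(BJ)/def2-SVP//B3LYP-D3(BJ)/def2-SVP in the gas phase, in electronic energy, between the separate, relaxed molecules of the two sides.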